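`COC(=O)C[N+:2](=[CH2:4])[O-:6].C1[CH:5]=[CH:7]1`

Let us take this cycloaddition by its bonds. C4-C5 forms and O6-C7 forms; these are the two new bonds, and nothing as drawn has to break. Beside them, C4-N2 drops to a single bond and C5-C7 drops to a single bond. Keep those four labels in your head while you read the structures.

The one partner is `COC(=O)C[N+:2](=[CH2:4])[O-:6]`. You see a methylene carbon, C4, doubly bonded to N2, which bears the positive formal charge, and O6 on the same nitrogen with the negative one. N2 also holds a methylene group that leads on to a methyl ester. The other partner is `C1[CH:5]=[CH:7]1`, a ring of three carbons in which C5 and C7 share the double bond. The product is `COC(=O)C[N:2]1[CH2:4][C@@H:5]2C[C@@H:7]2[O:6]1`. Here N2, C4, C5, C7 and O6 make up a ring of five atoms, and it shares one edge with the ring of three carbons, which is kept. At the saddle point the reacting atoms likewise form a ring of five atoms, and the arrangement is exo.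

What is open, then? How high is the climb? Where on the path does the transition state lie? And how do the two new bonds stand beside each other when you get there?

You need two conventions to go on. For the energies, the level is B3LYP-D3(BJ)/def2-SVP in the gas phase and the energies are given in electronic energy, unless something else is named; a barrier is counted from the complex of the two partners. For the bonds, the bond orders are of Wiberg's kind, in the IAO basis and the charges are IAO charges.

Now walk the path from the reactant end, and keep your eye on the two gaps, the one from the methylene carbon to the ring carbon and the one from the oxygen to the other ring carbon. Where do the atoms stand near the start of the stretch? In the calculation, 3% into the stretch of the path in which the bonds change, the electronic energy at B3LYP-D3(BJ)/def2-SVP in the gas phase stands at 1.9 kcal/mol above the complex of the two partners; C4-C5 is 2.70 Å long (bond order 0.07), O6-C7 is 2.51 Å long (0.08).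

Next, look for the top. Where is it? According to the computed path, the transition state comes at 32% of the stretch of the path in which the bonds change. How is that position to be judged? Well, judged by how far the bond changes have come, the transition state is early. And what do the two gaps look like there? You find that 32% into the stretch of the path in which the bonds change, the electronic energy at B3LYP-D3(BJ)/def2-SVP in the gas phase stands at 5.0 kcal/mol above the complex of the two partners; C4-C5 is 2.33 Å long (bond order 0.27), O6-C7 is 2.25 Å long (0.24). Which of the two new bonds has come further at that point? The computed bond orders say that C4-C5 and O6-C7 are about equally far along at the transition state.

How high is the climb, then? The optimised saddle point stands for a barrier in electronic energy above the complex of the two partners at B3LYP-D3(BJ)/def2-SVP in the gas phase that comes to 5.0 kcal/mol. A second energy on the same geometry yields a barrier in electronic energy above the complex of the two partners at ωB97M-V/def2-TZVP//B3LYP-D3(BJ)/def2-SVP in the gas phase that comes to 7.5 kcal/mol.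

Does the path pause anywhere on the way across? On this the answer is that along the path the bonds change in one stage.

Past the top, watch each new bond for the point where it stands midway in its change. For the carbon-carbon bond, C4-C5 reaches half of its change at 48% of the stretch of the path in which the bonds change. For the bond to oxygen, O6-C7 reaches half of its change at 55% of that stretch.

What remains is the product end. Look once again at the same two distances, now as edges of the ring of five, and at the energy that goes with them: 97% into the stretch of the path in which the bonds change, the electronic energy at B3LYP-D3(BJ)/def2-SVP in the gas phase stands at 42.6 kcal/mol below the complex of the two partners; C4-C5 is 1.59 Å long (bond order 0.95), O6-C7 is 1.59 Å long (0.87).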